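Of the four atoms that take new bonds in `Cl[C:5]1=[CH:3][CH:6]=[CH:1]C1.O=C[C:8](F)=[CH2:7]>>O=C[C@@:8]1(F)[C@H:1]2C[C@:5](Cl)([CH:3]=[CH:6]2)[CH2:7]1`, C5 carries a chlorine atom, C1 a hydrogen atom, C8 a fluorine atom and a formyl group, and C7 two hydrogen atoms. As drawn, from left to right, this step is a Diels-Alder reaction. The diene `Cl[C:5]1=[CH:3][CH:6]=[CH:1]C1` is a chlorinated cyclopentadiene: a five-membered carbon ring with the double bonds C5-C3 and C6-C1, the single bond C3-C6 between them, and an unlabelled methylene carbon linking the diene ends C1 and C5. The dienophile `[CH2:7]=[C:8](F)C=O` is a fluorinated unsaturated aldehyde, whose double bond C7-C8 joins the methylene end C7 to C8. The product `O=C[C@:8]1(F)[CH2:7][C@@:5]2(Cl)[CH:3]=[CH:6][C@@H:1]1C2` is one bicyclic molecule. Two bonds form, C5-C7 and C1-C8, and none breaks. C5-C3, C6-C1 and C7-C8 each drop to a single bond, and C3-C6 rises to a double bond. A six-membered ring closes through C5, C3, C6, C1, C8 and C7, and the methylene carbon of the diene bridges C1 and C5 across it. C5 now bears chlorine, C3, C7 and that methylene carbon; C8 bears fluorine, the formyl group, C1 and C7. C1, C5 and C8 are stereocentres in the drawn product, and C7 is a ring methylene between C5 and C8. Both levels are run on one set of geometries, from B3LYP-D3(BJ)/def2-SVP; each reaction energy is taken between the separate, relaxed molecules of the two sides; the comparison is of electronic energies in the gas phase. At B3LYP/def2-SVP this step's reaction energy is -21.0 kcal/mol; at B3LYP-D3(BJ)/def2-SVP it is -29.7 kcal/mol: a shift of -8.7 kcal/mol. Within the class, over 4,069 counted steps, shifts run from -11.3 kcal/mol to -7.7 kcal/mol in eight cases of ten, with a median of -9.3 kcal/mol; this step, one of those counted, lies inside that span. With a further step of this class in hand, the estimate of the reaction energy at B3LYP-D3(BJ)/def2-SVP is the value at B3LYP/def2-SVP less 9.3 kcal/mol; the margin is 2.0 kcal/mol, that span's farthest reach from its median; such a margin covers the move from one level to the other and says nothing of the error left at the second. On this step: -21.0 kcal/mol less 9.3 kcal/mol gives -30.3 kcal/mol; the calculation at B3LYP-D3(BJ)/def2-SVP has -29.7 kcal/mol; 0.6 kcal/mol apart, inside the margin.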